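`[RhH:1]<-1(<-[P](C(C)(C)C)(C(C)(C)C)C(C)(C)C)(<-[CH:4](C[C@@]2(C)C(O)=C(C(S2)=O)C)=[CH2:5]1)(<-[C-:3]#[O+])<-[C-]#[O+]`

Next to the metal sit the hydride H1 and the terminal alkene C4-C5, which Rh1 holds side-on. `[RhH:1]<-1(<-[P](C(C)(C)C)(C(C)(C)C)C(C)(C)C)(<-[CH:4](C[C@@]2(C)C(O)=C(C(S2)=O)C)=[CH2:5]1)(<-[C-:3]#[O+])<-[C-]#[O+]>>[Rh:1](<-[C-]#[O+])([C@@H:4]([CH3:5])C[C@]1(C)SC(=O)C(C)=C1O)(<-[P](C(C)(C)C)(C(C)(C)C)C(C)(C)C)<-[C-:3]#[O+]` In the starting complex Rh1 holds tri-tert-butylphosphine and two carbon monoxide ligands. C3 is the carbon of one carbonyl ligand, and the internal carbon C4 carries a methylene arm to a five-membered thiolactone ring, which bears a hydroxyl group and two methyl groups. What happens here is an insertion of an alkene into a rhodium-hydrogen bond that gives the branched alkyl. As drawn, C5-H1 forms, and Rh1-H1 and Rh1-C5 break. The origin of the energies and coordinates is a neural network potential named OrbMol v2. At the start the alkene lies across the line from Rh1 to H1, so its turn is part of the climb.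

A blind forecast came first, and it saw the drawing, the kind of step and a note on the starting form, and no number. The forecaster reasoned that the carbonyls, as strong acceptors, left the metal poor at back-donation, so the alkene was held weakly and would turn at little cost. It pictured a saddle point in which H1 passed to C5 while C4 tightened onto the metal, and it judged this migration easy on a late metal, since H1 moved with its spherical orbital and kept bonding to the metal throughout. It then weighed opposing pushes: placing the substituted carbon C4 on the metal, beside the tert-butyl groups and with the thiolactone arm attached, added strain, while the loss of a coordination site relieved crowding and the weak hold on the alkene left little stabilisation to lose. It let the strain of the branched orientation win narrowly, and it set its barrier, with the cost of turning included, somewhat above the usual figure for such a migration. It placed the saddle early to central, with the metal-hydrogen bond stretched only a little and C5-H1 still long, an agostic-like contact.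

The calculation now tests each of these claims. OrbMol v2 was fitted to ωB97M-V/def2-TZVPD, and a small network trained at this level on like steps corrected its electronic energies. The energies come first in this answer. Gas-phase electronic energy is meant, measured from the first minimum. The calculation gives a climb of 16.5 kcal/mol to the saddle point. The path began from one initial conformer. The guess for the barrier, 12.5 kcal/mol, came out 4.0 kcal/mol too low. The end lies at 0.6 kcal/mol against the start, which counts as level.

The geometry follows, starting with the moving atom. Rh1-H1 is 1.54 Å in the first minimum and 1.61 Å in the transition structure. The guess for Rh1-H1 in the transition structure, 1.65 Å, lay 0.04 Å too long. C5-H1 is 1.55 Å at the transition state and 1.09 Å in the second minimum. The guess for C5-H1 in the transition structure, 1.70 Å, came out 0.15 Å too long. The remaining contacts complete the picture of the ring formed by Rh1, H1, C5 and C4. At the transition state Rh1-C5 reads 2.24 Å, and at the saddle point Rh1-C4 stands at 2.13 Å. The angle C4-Rh1-H1 measures 74° at the saddle point. C4-C5 moves from 1.39 Å in the first minimum to 1.43 Å at the transition state and to 1.53 Å in the second minimum. Rh1-C3 reads 1.96 Å in the transition structure, against 1.93 Å in the first minimum and 1.86 Å in the second minimum.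

The limits of the answer come last. Zero-point energy is left out of the electronic energies, and a hydrogen moves in this step. Forms with the ligands rearranged were not computed. Just this one step of the cycle was calculated.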